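The bonds to make and break can be read straight off the drawing: `CC(=O)c1ccc([C:8](=O)[O:1]/[CH:9]=[N:3]/C)cc1>>CC(=O)c1ccc([C:8](=O)[N:3](C)[CH:9]=[O:1])cc1`. The step drawn here, read from left to right, is a Mumm rearrangement.

N3-C8 forms. O1-C8 breaks. C8 passes from O1 to N3, and O1 and N3 are both bonded to C9 on each side of the arrow. C9-O1 rises to a double bond. C9-N3 drops to a single bond.

Reactant side, atom by atom. C8 is a carbonyl carbon, bonded to a benzene ring, to its own carbonyl oxygen and to O1. The ring carries an acetyl group para to C8. O1 stands between C8 and C9, with a single bond to each. C9 carries one hydrogen and is joined to O1 and N3, with the double bond on the nitrogen side. N3 has two partners in this molecule: C9 and the carbon of a methyl group. It carries no formal charge, and neither does any other atom in the drawing.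

Product side. N3 is now the atom in the middle, with single bonds to three carbons: the methyl carbon, C8 and C9. C8 is the carbonyl carbon of an amide, its partners being the ring, its carbonyl oxygen and N3. C9 is the carbon of a formyl group, with its hydrogen, N3 and a double bond to O1. O1 is a carbonyl oxygen with C9 as its one partner.

Both levels are run on one set of geometries, from B3LYP-D3(BJ)/def2-SVP; a reaction energy is the difference between the reactant and the product, each at its lowest located minimum; all energies are electronic energies in the gas phase. The reaction energy of this step is -19.4 kcal/mol at B3LYP-D3(BJ)/def2-SVP, -18.6 kcal/mol at B3LYP-D3(BJ)/def2-TZVP; that is a shift of +0.8 kcal/mol. Within the class, over 147 counted steps, the median shift is +2.1 kcal/mol, with eight of ten between +1.2 kcal/mol and +2.8 kcal/mol; this step is among those counted and lies under that span. As to a further step of the class, the estimate of the reaction energy at B3LYP-D3(BJ)/def2-TZVP is the value at B3LYP-D3(BJ)/def2-SVP plus 2.1 kcal/mol, allowing 0.9 kcal/mol (how far the span above reaches from its median); the margin is on the shift between the two levels alone, not on how accurate either level is. Applied to this step, the rule turns -19.4 kcal/mol into -17.3 kcal/mol (plus 2.1 kcal/mol), where B3LYP-D3(BJ)/def2-TZVP gives -18.6 kcal/mol; 1.3 kcal/mol apart, outside the margin.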